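The groups on the reacting atoms can be read off the reaction as drawn: `C[C:7](=[O:2])/[CH:6]=[C:5](/c1cc(F)cc(F)c1)[CH3:9]>>C/[C:7]([OH:2])=[CH:6]/[C:5](c1cc(F)cc(F)c1)=[CH2:9]`. As drawn, from left to right, this step is a [1,5] sigmatropic shift of hydrogen from a methyl group, cis to the carbonyl group, to the oxygen of an enone or enal, giving a dienol. In the reactant, C5 carries a methyl group, whose carbon is C9, and a phenyl ring bearing two fluorine atoms. A double bond joins C5 to C6, which bears one hydrogen and links C5 to the carbonyl carbon C7. Besides O2, C7 carries a second methyl group. The migrating atom H9 is one of the three hydrogens on C9, and O2 bears no hydrogen. The atoms C9, C5, C6, C7 and O2 form a chain of five atoms, with H9 attached at its C9 end. The H9-C9 bond breaks and the H9-O2 bond forms. The C9-C5 bond rises to a double bond, and the C5-C6 bond drops to a single bond. The C6-C7 bond rises to a double bond, and the C7-O2 bond drops to a single bond. New in the product `[CH2:9]=[C:5](/[CH:6]=[C:7](/C)[OH:2])c1cc(F)cc(F)c1` are a hydroxyl group on C7 and a terminal methylene group on C5. Counted from the reactant at its lowest located minimum: electronic energies, gas phase, geometries from B3LYP-D3(BJ)/def2-SVP throughout. The barrier of this step: 26.3 kcal/mol at B3LYP-D3(BJ)/def2-SVP; 27.3 kcal/mol at B3LYP-D3(BJ)/def2-TZVP; the move, +1.0 kcal/mol. Of its class 225 steps are computed alike: for them that move has a median of +1.1 kcal/mol, and eight of ten lie between +0.7 kcal/mol and +1.7 kcal/mol: this step lies inside that span. For a next step computed alike expect the barrier at B3LYP-D3(BJ)/def2-TZVP within 0.6 kcal/mol of its barrier at B3LYP-D3(BJ)/def2-SVP plus the class's median: eight of ten or more of the counted steps lay inside. Left as it stands, this step's 26.3 kcal/mol at B3LYP-D3(BJ)/def2-SVP lies 1.0 kcal/mol from its barrier at B3LYP-D3(BJ)/def2-TZVP; the sum with the median is 27.4 kcal/mol, 0.1 kcal/mol the distance left: within the allowance. This step is one of the 225 steps counted.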